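I start with what the forecaster could see. It had the drawn structures, the list of bonds that change, the method and the question. It had no energy, no length, no charge from any calculation. I want to walk the same road and then check each stop.

The whole step is `C[N:5]=[O:9].C=[CH:8][NH:1]N>>C=[CH:8][O:9][N:5](C)[NH:1]N`. To name the players, partner A is `C=[CH:8][NH:1]N`, which bears N1 and C8, and partner B is `C[N:5]=[O:9]`, which bears N5 and O9. I read the drawing. N1 is bonded to C8 and to a terminal amino nitrogen. C8 is one end of a vinyl group. N5 carries a methyl group and is doubly bonded to O9. In the product N5 is joined to N1, and O9 is joined to C8. So N5-N1 forms, O9-C8 forms, and N1-C8 breaks. N5-O9 drops to a single bond. The reacting atoms N1, C8, O9 and N5 close a ring of four atoms at the transition state. That much is plain from the structures.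

Now the forecast. The forecaster reasoned that the lone pair on N1 would attack N5 of the nitroso group. It thought that this part should be the easy one. The forecaster argued that a four-centre exchange should have a poor orbital match. It reasoned that the migrating carbon would have to bridge two centres at once, so the barrier was expected to be high. The forecaster thought that the conjugation of the vinyl group with N1 would take a little off that cost. For the geometry, the forecaster pictured a bond exchange at C8 that should be roughly balanced. It expected the breaking bond to be strongly stretched, and it expected the forming bond to stand at a somewhat smaller distance. The forecaster assumed that the reaction should be near thermoneutral in bond energies, so it guessed a central transition state.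

Now I check, one stop at a time. Geometry comes before energy. I take the forming bond at C8. The optimised saddle point has O9-C8 at 1.76 Å at the transition state. On that distance, the forecast of 1.85 Å for O9-C8 was 0.09 Å too long, which counts as a hit. I move to the breaking bond. It starts from N1-C8 at 1.38 Å at the reactant end of the path. At the top of the path I find N1-C8 at 1.63 Å at the transition state. The forecast of 1.95 Å for N1-C8 was 0.32 Å too long. The third bond of the exchange closes the ring, with N5-N1 at 1.45 Å.

Which motion carries the system over the top? The saddle point has a single imaginary frequency of 492i cm-1. Within that mode, of the stretching of the three forming and breaking bonds in the imaginary mode, O9-C8 makes up 66%, and of the stretching of the three forming and breaking bonds in the imaginary mode, N1-C8 makes up 30%.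

Next I need a cost. A word on conventions: the level is ωB97M-V/def2-TZVP//B3LYP-D3(BJ)/def2-SVP in the gas phase and the energies are given in electronic energy, unless something else is named; a barrier is counted from the separated molecules. The climb comes out as a barrier of 53.4 kcal/mol in electronic energy above the separated molecules at ωB97M-V/def2-TZVP//B3LYP-D3(BJ)/def2-SVP in the gas phase. Set against it, the blind forecast of 46.0 kcal/mol for the barrier in electronic energy above the separated molecules at ωB97M-V/def2-TZVP//B3LYP-D3(BJ)/def2-SVP in the gas phase was 7.4 kcal/mol too low.

One stop is left: where on the path does the saddle point sit? For that I need bond orders, and the charges are IAO charges and the bond orders are of Wiberg's kind, in the IAO basis, at B3LYP-D3(BJ)/def2-SVP. I go bond by bond. N5-N1 stands at 92% of its change in bond order at the transition state. O9-C8 stands at 49% of its change in bond order. N1-C8 stands at 39% of its change in bond order. Over the set, the three forming and breaking bonds have made 60% of their change in bond order on average. As to the position, the blind forecast that the transition state would be central does not hold: the saddle point is late.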